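`FC(F)(F)c1cccc(-[c:7]2[n:3][n:10][cH:11][n:9][n:5]2)c1.[CH:2]#[CH:1]`

Notes to self: read the ring first. C7 carries the aryl ring, with its trifluoromethyl group in the meta position, and C11 carries only a hydrogen. These two carbons sit at opposite corners of a six-membered ring. N3 and N5 flank C7, while N10 and N9 flank C11. N3 is bonded to N10 and N5 to N9, so the ring holds four nitrogens in two adjacent pairs and has no other substituent. The partner is the bare alkyne, C1 and C2, with one hydrogen on each carbon.

The whole step as drawn: `FC(F)(F)c1cccc(-[c:7]2[n:3][n:10][cH:11][n:9][n:5]2)c1.[CH:2]#[CH:1]>>FC(F)(F)c1cccc([C@@:7]23[N:3]=[N:10][C@@H:11]([N:9]=[N:5]2)[CH:1]=[CH:2]3)c1`

As drawn, from left to right, this step is a Diels-Alder reaction of an azine with an alkyne.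

Two bonds form, C7-C2 and C11-C1, so the labels fix which alkyne carbon goes where. C7 and C11 become bridgeheads. N3-N10 and N5-N9 each rise to a double bond as drawn, and C2-C1 is drawn as a double bond in the adduct.

The forecaster reasoned that the aryl group on C7 would delay the bond there. The forecaster expected the C11 end to engage the alkyne sooner, with C11-C1 changing before C7-C2. The forecaster reasoned that a weakly nucleophilic alkyne would keep the barrier up despite an electron-poor ring. The forecaster expected a moderate energy release, so the transition state should sit near the middle of the path. It expected one transition state and a single stage for both bonds.

Two conventions to keep straight. The setting, unless another is named: electronic energy, B3LYP-D3(BJ)/def2-SVP, the gas phase, with a barrier measured from the complex of the two partners. For the bonds, bond orders are Wiberg bond orders in the IAO basis.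

The atoms to watch on the climb are C7 with C2 and C11 with C1. At 25% of the stretch of the path in which the bonds change, the electronic energy at B3LYP-D3(BJ)/def2-SVP in the gas phase is 15.0 kcal/mol above the complex of the two partners, with C7-C2 at 2.41 Å (bond order 0.13), C11-C1 at 2.31 Å (0.16).

Where does the transition state lie? 43% of the stretch of the path in which the bonds change lies before the transition state. The blind forecast that the transition state would be central does not hold: early or late is judged here by the bond orders: on average the two forming bonds have come 32% of their way at the transition state (early under 40%, late over 60%), which makes it early; the place on the way, in per cent of the stretch, is a second measure.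

Reaching the saddle point means crossing a barrier of 20.9 kcal/mol above the complex of the two partners, in electronic energy at ωB97M-V/def2-TZVP//B3LYP-D3(BJ)/def2-SVP in the gas phase. The path itself has a barrier of 18.9 kcal/mol above the complex of the two partners, in electronic energy at B3LYP-D3(BJ)/def2-SVP in the gas phase. The blind forecast of 22.0 kcal/mol for the barrier in electronic energy above the complex of the two partners at B3LYP-D3(BJ)/def2-SVP in the gas phase turned out 3.1 kcal/mol too high.

What about the order of C11-C1 and C7-C2 along the path? The blind forecast that C11-C1 would change before C7-C2 along the path has the numbers leaning in its favour: they put C11-C1 ahead, though not by enough on every measure for a firm call. C11-C1 has made half of its change by 52% of the stretch of the path in which the bonds change; C7-C2 has made half of its change by 59% of that stretch. As for the shape of the path, the blind forecast that the path would run in one stage holds: along the path the bonds change in one stage.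

Look again at C7-C2 and C11-C1. At 98% of the stretch of the path in which the bonds change, the electronic energy at B3LYP-D3(BJ)/def2-SVP in the gas phase is 27.9 kcal/mol below the complex of the two partners, with C7-C2 at 1.61 Å (bond order 0.94), C11-C1 at 1.53 Å (0.99).

The path goes on beyond the point at 98% of that stretch: the energy there is still 4.8 kcal/mol above the minimum at the product end of the path. The calculation gives a -32.7 kcal/mol reaction energy between the minima at the two ends of the path, in electronic energy at B3LYP-D3(BJ)/def2-SVP in the gas phase.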